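`C[C@@:4](C(F)F)([CH2:6][CH:9]=[CH2:2])[CH:8]=[CH2:3]`

Six atoms carry this step, and I trace them as a loop at the saddle point: C4, C6, C9, C2, C3, C8. The reacting atoms form a ring of six there, in a chair shape.

I start from the reactant, `C[C@@:4](C(F)F)([CH2:6][CH:9]=[CH2:2])[CH:8]=[CH2:3]`. C4 is the quaternary carbon. It holds a methyl group, a difluoromethyl group, an allyl arm starting at C6 and a vinyl arm starting at C8. The two arms end in the methylene carbons C2 and C3.

Now I commit to the bond changes. C2-C3 forms. C6-C4 breaks. C9-C6 rises to a double bond. C4-C8 rises to a double bond. C2-C9 drops to a single bond. C8-C3 drops to a single bond. One bond forms, one bond breaks, and the two double bonds change places. I write the product: `C/[C:4](C(F)F)=[CH:8]/[CH2:3][CH2:2][CH:9]=[CH2:6]`. The difluoromethyl group and the methyl group now stand on an alkene carbon, C4, and a terminal alkene remains at C9 and C6.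

What is still open? How high is the barrier for this step? How does the number differ when another level is applied to the same optimised structures? What does each level give for the reaction energy?

I fix the convention: barriers are counted from the reactant at its lowest located minimum; unless something else is named they are given in electronic energy, in the gas phase, at B3LYP-D3(BJ)/def2-SVP. I take the geometry's own level to begin with, where the calculation finds a 32.0 kcal/mol barrier in electronic energy above the reactant at its lowest located minimum at B3LYP-D3(BJ)/def2-SVP in the gas phase. For the two sides of the step I note a reaction energy in electronic energy between the separate, relaxed molecules of the two sides at B3LYP-D3(BJ)/def2-SVP in the gas phase that comes to -1.2 kcal/mol.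

Next in my list is the level with the triple-zeta basis set. A single point on the saddle point and on the minima yields a 32.9 kcal/mol barrier in electronic energy above the reactant at its lowest located minimum at PBE0-D3(BJ)/def2-TZVP//B3LYP-D3(BJ)/def2-SVP in the gas phase. As for the shift, going from B3LYP-D3(BJ)/def2-SVP to PBE0-D3(BJ)/def2-TZVP//B3LYP-D3(BJ)/def2-SVP, in electronic energy in the gas phase, moves the barrier, counted from the reactant at its lowest located minimum, by 0.9 kcal/mol, which counts as about the same. Reactant and product come out with a reaction energy in electronic energy between the separate, relaxed molecules of the two sides at PBE0-D3(BJ)/def2-TZVP//B3LYP-D3(BJ)/def2-SVP in the gas phase that comes to -1.8 kcal/mol.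

One level remains. Here I get a 38.4 kcal/mol barrier in electronic energy above the reactant at its lowest located minimum at ωB97X-D/def2-SVP//B3LYP-D3(BJ)/def2-SVP in the gas phase. Beside it stands a reaction energy in electronic energy between the separate, relaxed molecules of the two sides at ωB97X-D/def2-SVP//B3LYP-D3(BJ)/def2-SVP in the gas phase that comes to -0.8 kcal/mol. As for this last shift, going from B3LYP-D3(BJ)/def2-SVP to ωB97X-D/def2-SVP//B3LYP-D3(BJ)/def2-SVP, in electronic energy in the gas phase, raises the barrier, counted from the reactant at its lowest located minimum, by 6.5 kcal/mol.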